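Here is the structure on our board: `NS(=O)(c1ccccc1-c1ccc(N[C:9]([c:4]2[n:5](-[c:10]3[cH:3]c4ccccc4c[c:1]3[C:11]([NH2:7])=O)[n:8]c(C)c2)=[O:12])cc1)=O`. We begin at the sulfonamide end, with a primary sulfonamide on a benzene ring. The ortho carbon beside it carries a second benzene ring, and that ring holds, para to the link, the nitrogen of a secondary amide. The carbonyl of this amide, C9 with O12, sits on C4 of a five-membered pyrazole ring, which also has a methyl group on the carbon beside N8. From N5 of that ring a single bond, N5-C10, reaches a naphthalene, and this is the bond we watch. What happens here is a turn around the bond linking two aromatic rings, through the plane. Next to the axis, C1 bears an acyl carbon, C3 bears a hydrogen, C4 bears an acyl carbon and N8 is bare. C11 belongs to a primary amide, with N7 and H7 on it. In the flat form C4 lines up with C3, and N8 with C1. A neural network potential named OrbMol v2 gave coordinates and energies.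

The forecaster read this as a doubly ortho-substituted biaryl rather than a fully congested one, with the two amides on opposite sides of the axis. At the start it pictured strongly twisted rings, the amides roughly face to face, and N7-H7 reaching O12 in a hydrogen bond. In the flat form it saw C9 pressed against H3 and the amide on C1 pressed against N8, the latter contact gentle because N8 had no hydrogen. The forecaster supposed that the primary amide could turn until N7-H7 pointed at the lone pair of N8, while the C9 amide rotated out of the pyrazole plane to clear H3 and the angles at C10 and N5 splayed outward. It counted the costs as the broken contact to O12, the H3 to C9 clash and the amide twisting, with partial repayment from ring conjugation and the new contact to N8. On that balance it committed to a moderate barrier.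

What does the calculation give along the path? The twist about N5-C10 runs from about 70° through 7° at the transition state to about 70°, and the dihedral angle C4-N5-C10-C1 is 169° in the transition state. The guess for the twist at the start, 62°, lay about 8° too narrow. On the edge where C4 faces C3, the closest contact at the saddle point is O12···H3 at 2.12 Å, and on the edge where N8 faces C1, the closest contact at the saddle point is N8···C11 at 2.59 Å. N5-C10 keeps the value 1.43 Å from start to end. At the start the contact H7···N5 is 4.2 Å, at the saddle point 3.5 Å, at the end 2.3 Å. The group joined through C4-C9 turns as well, and C1-C11 turns as well on the way. Now we put the energies on the board. The scale is gas-phase electronic energy, from the starting minimum, except where stated. The computation returns a barrier of 7.9 kcal/mol in electronic energy. The barrier rests on a single initial conformer. Thermal corrections give 9.1 kcal/mol as the free energy of activation at 298 K (low modes treated after Grimme). On the barrier in electronic energy the forecaster named 11.0 kcal/mol, which is 3.1 kcal/mol too high. The potential imitates ωB97M-V with def2-TZVPD. The end minus the start comes to 0.8 kcal/mol in electronic energy, and the two count as level, and the free energy of the step at 298 K comes to 1.3 kcal/mol. A second flat form, C4 beside C1, was left out.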